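Every bond stays in place across this step, and the start and the end carry one and the same drawing: `C1C(CN(CCC)c2[n:9][c:6](-[c:4]3[cH:7]cc(Cl)c[c:3]3[O:1]C)[n:5](n2)[CH3:2])C1`. A benzene ring, with a chlorine atom opposite C4, is joined through C4-C6 to a five-membered ring of three nitrogen atoms and two carbon atoms. The second carbon of that ring carries a tertiary amino group with a propyl chain and a cyclopropylmethyl group. The neural network potential OrbMol v2 yielded both geometries and energies. The moving part is C4-C6, the single bond between the rings, and the amino group stands apart from it. The motion is a biaryl-type turn through the plane. Four atoms flank this bond: C3 and C7 belong to the benzene ring, N5 and N9 to the five-membered ring. Next to the axis, C3 bears a methoxy group, C7 bears a hydrogen, N5 bears a methyl group and N9 is bare. The drawing leaves several matters open. Which flanking atoms face each other when the rings pass through one plane, and how near do they come? How far from one plane do the rings rest on either side? Does the bond C4-C6 itself change on the way, or the angle at C6? What does the passage cost, and do the two minima lie level?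

The shape answers first. In the flat form C3 lines up with N9, and C7 with N5. The angle between the two ring planes moves from about 55° through 2° at the top of the barrier to about 60°. The dihedral angle C3-C4-C6-N5 is 179° at the top of the barrier. At the top of the barrier, where C3 meets N9, O1···N9 is down to 2.62 Å. At the top of the barrier, where C7 meets N5, H7···H2 is down to 2.09 Å. C4-C6 passes from 1.47 Å through 1.48 Å at the top of the barrier to 1.47 Å. The angle C4-C6-N9 runs from 124° through 124° at the top of the barrier to 125°.

The energies come next. Counting starts at the first minimum, with gas-phase electronic energy. The turn demands a climb of 7.5 kcal/mol to the saddle point. The barrier belongs to a single initial conformer. The second minimum sits 1.2 kcal/mol above the first. The potential stands in for ωB97M-V/def2-TZVPD. The same saddle point gives a barrier of 6.3 kcal/mol for the way back. The passage with C3 facing N5 was not computed.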